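The bonds to be made in `C[C:9]#[N+:3][S-:7].COC(=O)[C:2](C1CC1)=[O:8]>>COC(=O)[C@:2]1(C2CC2)[C:9](C)=[N:3][S:7][O:8]1` are C9-C2 and S7-O8. C2-O8 drops to a single bond. C9-N3, drawn triple on the left, is drawn double on the right. As drawn, from left to right, this step is a 1,3-dipolar cycloaddition of a nitrile sulfide to a carbonyl group. This way round is one of two ways in which these two partners could add; calculation alone does not settle which way such partners take in an experiment. In the terms used from here on, partner A is `C[C:9]#[N+:3][S-:7]`, which bears N3, S7 and C9, and partner B is `COC(=O)[C:2](=[O:8])C1CC1`, which bears C2 and O8. In partner A, N3 carries a formal positive charge, S7 a formal negative charge, and C9 a methyl group. In partner B, C2 bears the ester group and a cyclopropyl group. The product `COC(=O)[C@@]1(C2CC2)OSN=C1C` contains a new five-membered ring.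

Several questions are open. Does the path pass through an intermediate? How far have the new bonds come at the saddle point? Which partner gives up electrons, and what does it cost to bend each partner into shape?

On the first of these, the path runs in one stage. The optimised saddle point has 1.98 Å for C9-C2 and 2.35 Å for S7-O8 at the transition state, and the ring in the product has C9-C2 measuring 1.55 Å at the product end of the path and S7-O8 measuring 1.73 Å. The bond orders are of Wiberg's kind, in the IAO basis and the charges are IAO charges, at B3LYP-D3(BJ)/def2-SVP. C9-C2 stands at 47% of its change in bond order at the transition state, and S7-O8 stands at 38% of its change in bond order. The two drawn bonds of the reacting groups show C9-N3 with a bond order of 2.02 and C2-O8 with a bond order of 1.44. The two forming bonds have made 43% of their change in bond order on average, and the transition state is central.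

Now the electrons: partner A has given up 0.28 e of charge at the transition state, and partner B has taken up 0.28 e of charge at the transition state.

How high is the barrier, and where does the step end? What follows is electronic energy at ωB97M-V/def2-TZVP on geometries from B3LYP-D3(BJ)/def2-SVP in the gas phase, with each barrier counted from the complex of the two partners, wherever nothing else is named. The calculation gives a 22.8 kcal/mol barrier above the complex of the two partners, in electronic energy at ωB97M-V/def2-TZVP//B3LYP-D3(BJ)/def2-SVP in the gas phase. On the cost of bending the partners, the electronic distortion energy of partner B at B3LYP-D3(BJ)/def2-SVP in the gas phase, 12.5 kcal/mol, is smaller than that of partner A, 24.2 kcal/mol. Against that cost stands an electronic interaction energy of -26.2 kcal/mol between the two distorted partners at the transition state at B3LYP-D3(BJ)/def2-SVP in the gas phase. The step ends with a reaction energy that comes to -15.5 kcal/mol between the minima at the two ends of the path, in electronic energy at ωB97M-V/def2-TZVP//B3LYP-D3(BJ)/def2-SVP in the gas phase.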